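`Fc1cccc([C@@H:3]2[CH:1]=[CH:2][O:7]2)c1`

A: A phenyl ring with a fluorine meta to its point of attachment sits on C3, and C3 also carries one hydrogen. Next to C3 in the ring stand O7 and C1. C2 sits between C1 and O7, and C1 and C2 each carry one hydrogen. The step as drawn is `Fc1cccc([C@@H:3]2[CH:1]=[CH:2][O:7]2)c1>>Fc1cccc(/[CH:3]=[CH:1]\[CH:2]=[O:7])c1`.

B: What changes between the two sides?

A: The drawn ring has four atoms, and O7-C3 breaks. O7-C2 rises to a double bond, C1-C3 rises to a double bond, and C2-C1 drops to a single bond. On the right the ring is gone, and the chain ends in an aldehyde group, with the aryl ring on C3.

B: What class of step is this?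

A: The step drawn here, read from left to right, is a four-electron ring opening of a 2H-oxete.

B: Where was the geometry found?

A: The saddle point and the minima on both sides were optimised at B3LYP-D3(BJ)/def2-SVP in the gas phase. Every other level here is a single point on those geometries.

B: How high is the barrier, then, and how far do the numbers differ from level to level?

A: For the energies, what follows is electronic energy at B3LYP-D3(BJ)/def2-SVP in the gas phase wherever nothing else is named, with each barrier counted from the reactant at its lowest located minimum. The calculation gives a barrier of 24.3 kcal/mol in electronic energy above the reactant at its lowest located minimum at B3LYP-D3(BJ)/def2-SVP in the gas phase.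

B: And with B3LYP-D3(BJ)/6-31G(d)?

A: On those geometries the result is a barrier of 23.2 kcal/mol in electronic energy above the reactant at its lowest located minimum at B3LYP-D3(BJ)/6-31G(d)//B3LYP-D3(BJ)/def2-SVP in the gas phase.

B: With B3LYP-D3(BJ)/def2-TZVP?

A: On the same geometries there is a barrier of 22.3 kcal/mol in electronic energy above the reactant at its lowest located minimum at B3LYP-D3(BJ)/def2-TZVP//B3LYP-D3(BJ)/def2-SVP in the gas phase.

B: What about the energy of the whole step, level by level, in the same order?

A: The step starts from a reaction energy of -30.4 kcal/mol in electronic energy between the separate, relaxed molecules of the two sides at B3LYP-D3(BJ)/def2-SVP in the gas phase. Next comes a reaction energy of -30.2 kcal/mol in electronic energy between the separate, relaxed molecules of the two sides at B3LYP-D3(BJ)/6-31G(d)//B3LYP-D3(BJ)/def2-SVP in the gas phase. Then there is a reaction energy of -29.9 kcal/mol in electronic energy between the separate, relaxed molecules of the two sides at B3LYP-D3(BJ)/def2-TZVP//B3LYP-D3(BJ)/def2-SVP in the gas phase.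

B: How far does the barrier at B3LYP-D3(BJ)/def2-TZVP stand from the barrier at the level of the geometry?

A: In electronic energy in the gas phase, the change from B3LYP-D3(BJ)/def2-SVP to B3LYP-D3(BJ)/def2-TZVP//B3LYP-D3(BJ)/def2-SVP lowers the barrier, counted from the reactant at its lowest located minimum, by 2.0 kcal/mol. Outside that comparison, ωB97M-V/def2-TZVP, which benchmarks usually find more accurate, gives this step a barrier of 29.5 kcal/mol and a reaction energy of -22.2 kcal/mol on the same geometries.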